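Both paths begin at the same four-membered ring, `COC(=O)c1ccc([C@@H:2]2[CH2:9][CH:3]=[N:5]2)cc1`, and both open it. The ring is built from C2, C9, C3 and N5. C2 carries the aryl ring with the ester group at its para position, N5 is joined to C2 by a single bond and to C3 by a double bond, and C9 is a methylene group bridging C3 and C2. In the opening, C9-C2 breaks. C9-C3 rises to a double bond, N5-C2 rises to a double bond, and C3-N5 drops to a single bond. The ring gives way to an open chain of four heavy atoms, with the aryl ring still on C2 and the ester group untouched.

That list of bonds is the same on both sides of the fork. The paths go by the names of their products: the Z-imine path, `COC(=O)c1ccc([C@@H:2]2[CH2:9][CH:3]=[N:5]2)cc1>>COC(=O)c1ccc(/[CH:2]=[N:5]\[CH:3]=[CH2:9])cc1`, and the E-imine path, `COC(=O)c1ccc([C@H:2]2[CH2:9][CH:3]=[N:5]2)cc1>>COC(=O)c1ccc(/[CH:2]=[N:5]/[CH:3]=[CH2:9])cc1`. The starting rings in these two drawings are mirror images, but either enantiomer can take either path. In the Z-imine, the aryl ring on C2 and the atom C3 on N5 stand on the same side of the N5-C2 double bond; in the E-imine, they stand on opposite sides.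

Three questions are open. How long is C9-C2 when each path reaches its transition state? How high does each barrier stand above the shared starting point? And what is the reaction energy of each path?

The description of the saddle points rests on one convention: bond orders are Wiberg bond orders in the IAO basis, at B3LYP-D3(BJ)/def2-SVP. As to where the two saddle points stand between ring and open chain, the transition state is central in both paths. Now the bond that breaks. The optimised structures show a C9-C2 distance of 2.16 Å at the Z-imine transition state and a C9-C2 distance of 2.10 Å at the E-imine transition state.

The heights of these two saddle points come next, and with them the convention for the energies of this discussion: barriers are counted from the reactant at its lowest located minimum; unless something else is named they are given in electronic energy, in the gas phase, at ωB97M-V/def2-TZVP//B3LYP-D3(BJ)/def2-SVP. On that footing, going from the Z-imine path to the E-imine path lowers the barrier in electronic energy above the reactant at its lowest located minimum at ωB97M-V/def2-TZVP//B3LYP-D3(BJ)/def2-SVP in the gas phase by 8.6 kcal/mol, from 38.9 kcal/mol to 30.3 kcal/mol. With both barriers in place, the E-imine path is favoured over the Z-imine path, of the paths computed.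

The products are a separate question from the transition states. For the two open chains, the reaction energy in electronic energy between the separate, relaxed molecules of the two sides at ωB97M-V/def2-TZVP//B3LYP-D3(BJ)/def2-SVP in the gas phase on the Z-imine path, -2.6 kcal/mol, is higher than that on the E-imine path, -8.7 kcal/mol. The functional that supplied the geometries also provides a pair of barriers: the barrier in electronic energy above the reactant at its lowest located minimum at B3LYP-D3(BJ)/def2-SVP in the gas phase on the Z-imine path, 34.1 kcal/mol, is higher than that on the E-imine path, 26.2 kcal/mol.

One structural question remains for this pair. Does the C9-C2 distance at the transition state go along with the barrier? In this pair the lower barrier in electronic energy above the reactant at its lowest located minimum at ωB97M-V/def2-TZVP//B3LYP-D3(BJ)/def2-SVP in the gas phase goes with the shorter C9-C2 distance at the transition state.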